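How high is the barrier for this step, and how long are the forming bonds at its transition state: `CC(C)(C)O[C@:5](Oc1ccccc1)([N@H+:9]1CCN(C(=O)c2ccc(C#Cc3ccccc3)cc2)[C@@H](C(=O)O)[C@H]1C(=O)O)[O-:7].c1c[nH:11][c:8](=[O:2])cc1>>C(c1ccccc1)#Cc1ccc(cc1)C(N1CC[N:9]([C@@H]([C@@H]1C(=O)O)C(=O)O)[C@@:5](OC(C)(C)C)([OH:7])Oc1ccccc1)=O.[n:11]1[c:8](cccc1)[OH:2]`?

The forecaster's first thought was that the pyridone would bridge two sites of the substrate. It expected H11 on the ring nitrogen to point at O7 and O2 to accept H9. It pictured the two partners closing one cyclic array.

Let us read the drawing before any numbers. In the substrate, C5 carries O7, which bears the negative charge, and N9, which bears the positive charge and H9. C5 also bears a tert-butoxy and a phenoxy group. The substrate holds a six-membered ring with two nitrogen atoms, and two carboxylic acid groups stand on its carbons. The pyridone enters with H11 on N11 and with O2 on C8. The step is a proton relay via 2-pyridone that turns a zwitterionic tetrahedral adduct into the neutral one. Two bonds form, O7-H11 and H9-O2, and two break, N9-H9 and N11-H11.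

The forecaster argued that these transfers should need only modest reorganisation. In the gas phase the separated charges should be poorly stabilised, so neutralising them should be strongly downhill. The forecaster reasoned that the phenoxy and tert-butoxy oxygens and the nearby acid groups would make H9 more acidic. From this it concluded that the barrier should be low.

For the bonds, it expected the strongly basic O7 to draw H11 over, so H11 should be largely delivered to O7 at the saddle point. The pyridone would then have pyridonate character, and O2 should become basic enough to pull H9 off N9. H9 should sit nearer N9 than O2 at the transition state. So the forecaster expected O7-H11 to be short there and H9-O2 to be much longer.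

Now for the energies. Behind structures and energies stands the neural network potential OrbMol v2. Here, numbers mean gas-phase free energy (Grimme's treatment of low modes, 1 atm and 298 K), measured from the minimum on the reactant side; at the start of the path the molecules form one complex. The step as a whole has a -1.8 kcal/mol reaction energy between the path's two minima, where the products lie together as one complex. At this level, and between these minima, the step is less downhill than the forecaster expected. For the climb itself the calculation returns a barrier that comes to 2.6 kcal/mol. The blind guess of 3.0 kcal/mol for the barrier was 0.4 kcal/mol too high. Only one starting conformer and arrangement of the partners was followed.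

Next comes the geometry, bond by bond. Begin with the bonds that break. At N9, the calculation yields N9-H9 of length 1.05 Å at the path's start and N9-H9 measuring 1.35 Å at the transition state. At N11, the optimised structures have N11-H11 measuring 1.04 Å at the reactant end of the path and N11-H11 measuring 1.13 Å in the transition structure.

Bond orders are Wiberg values, taken from GFN2-xTB. At the saddle point, the bonds that break show N9-H9 with a bond order of 0.37 at the transition state and N11-H11 with a bond order of 0.63. The bonds that form show O7-H11 with a bond order of 0.25 and H9-O2 with a bond order of 0.49. Beyond those four, the structure has C5-O7 with a bond order of 1.20 and O2-C8 with a bond order of 1.30.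

With those in hand, turn to the lengths of the bonds that form. For O7, the optimised geometries give an O7-H11 length of 1.39 Å at the saddle and O7-H11 measuring 1.00 Å at the end of the path. The blind guess of 1.15 Å for O7-H11 at the saddle point lay 0.24 Å too short. At O2, the computed structures have H9-O2 of length 1.17 Å at the transition state and H9-O2 measuring 0.99 Å at the path's end. The blind forecast of 1.35 Å for H9-O2 at the saddle turned out 0.18 Å too long. The potential was built to copy ωB97M-V in def2-TZVPD. The energy of the saddle point was lowered by three tenths of a kcal/mol, a correction fitted to DFT on related steps.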